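The forecaster thought first of what the reactant would have to give up: two hydrogen atoms from two saturated carbons. The reactant is `C[C@H:9]1C[N:8]1[CH3:3]`, a three-membered ring of two carbons and one nitrogen, with a methyl group on the ring carbon C9 and another on the nitrogen N8. With labels it reads `C[C@H:9]1C[N:8]1[CH3:3]`. On the product side stand `[CH2-:3][N+:8]1=[C:9](C)C1` and `[H][H]`. Between the two drawings C9-H9 breaks, C3-H3 breaks, and H9-H3 forms. As drawn, the organic product has a positive formal charge on N8, a negative one on C3, and a double bond from C9 to N8.

The forecaster reasoned, mistakenly, that nothing in the reactant would help the two hydrogens to leave: both sit on carbons bonded to N8, whose lone pair can assist. It thought that the methyl group on C9 would give some support to the new double bond. The forecaster argued that the negative carbon would have only the neighbouring positive nitrogen to lean on, so that the product should lie very high in energy. It reasoned that the ring would suffer further when one of its carbons turns trigonal. The forecaster judged closed-shell loss of dihydrogen from saturated carbon-hydrogen bonds to be among the most demanding processes there are. The barrier was therefore expected to be enormous, built from the cost of the product and an extra charge for reorganising the ring. The forecaster concluded that the transition state should be late. It pictured the hydrogen-hydrogen distance as close to its final value, and the C9-H9 bond was expected to be largely broken.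

The data set of Grambow, Pattanaik and Green gives the saddle point and the energies at B97-D3/def2-mSVP: electronic energies with zero-point energy in the gas phase, each side as the set optimised it, the molecules of a side together as one complex. Ours, at B3LYP-D3(BJ)/def2-SVP on the set's geometries, are the bond orders (Wiberg, IAO basis), the IAO charges and any energy named at that level. The set checked that the motion of the imaginary mode fits the bonds that change, and it reports no path followed down from the saddle point.

At the saddle point the reacting atoms H9, H3, C3, N8 and C9 form a ring of five. The pair of hydrogens comes first in this reading: the optimised structure has H9-H3 measuring 0.87 Å at the transition state, set against H9-H3 measuring 0.75 Å in the products' complex. On that distance, the blind forecast of 0.95 Å for H9-H3 at the transition state is 0.08 Å longer than the calculated value and counts as a hit.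

Next is the bond from the ring carbon to its hydrogen. The geometries show C9-H9 measuring 1.10 Å in the reactant and C9-H9 measuring 1.77 Å at the transition state. The forecast of 1.55 Å for C9-H9 is 0.22 Å shorter than the calculated value.

The methyl carbon on nitrogen gives up the other hydrogen, and here the calculation has C3-H3 measuring 1.10 Å in the reactant and C3-H3 measuring 1.83 Å at the transition state. Setting the two breaking bonds side by side, C3-H3 at the transition state, 1.83 Å, is longer than C9-H9, 1.77 Å. In bond order, the bond order of C3-H3 at the transition state, 0.27, and that of C9-H9, 0.27, are about the same. The hydrogen pair shows an H9-H3 bond order of 0.67 at the transition state, and the bond from nitrogen to the methyl carbon shows an N8-C3 bond order of 1.33.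

The charges on the two hydrogens can be read in pairs. There is H3 with a charge of 0.14 e in the reactant and H3 with a charge of -0.04 e at the transition state. Its partner is H9 with a charge of 0.11 e in the reactant and H9 with a charge of -0.02 e at the transition state.

The vibrational analysis of the saddle point comes with a single imaginary frequency of 715i cm-1.

How far have the three bonds come? On average the three forming and breaking bonds stand at 71% of their change in bond order at the transition state. At the transition state, H9-H3, C3-H3 and C9-H9 are about equally far along. As to where the saddle point sits between the two sides, the blind forecast that the transition state would be late holds: the saddle point is late.

Now the energies. For the step as written the data set has a reaction energy that comes to 55.5 kcal/mol. For the way back it has a reverse barrier above the products' complex that comes to 12.9 kcal/mol. In the forward direction the result is a 68.4 kcal/mol barrier above the reactant. For this height, the blind forecast of 108.0 kcal/mol for the barrier lies 39.6 kcal/mol over the calculated value.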